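Start with the groups that sit on and next to the reacting atoms, as drawn in `C[C:2](=[O:8])[C@H:3](c1cccnc1)[SiH:7](C)C>>C/[C:2]([O:8][SiH:7](C)C)=[CH:3]\c1cccnc1`. The step drawn here, read from left to right, is a 1,3-shift of a silyl group from carbon to oxygen.

What do you have on the left? A ketone: C2 carries a methyl group and is double-bonded to O8. Right beside it stands C3, which is where the silicon sits at the start. Besides C2, this carbon bears three groups: one hydrogen, a pyridine ring and the silyl group, and it is drawn as a stereocentre. What kind of ring is that? It is six-membered, with one ring carbon between the point of attachment and the ring nitrogen. And the silyl group? Si7 bears one hydrogen and two methyl groups, and all three appear on both sides of the arrow.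

Now, which bonds change? Si7-O8 forms and Si7-C3 breaks, so the silicon ends up on the oxygen of the former ketone. The bonds between the heavy atoms of the chain change as well: C3-C2 rises to a double bond, and C2-O8 drops to a single bond.

What is new in the product? It is a silyl enol ether. O8 now bears silicon and C2, while C3 bears no silicon and is a stereocentre no longer. The methyl group on C2, along with the hydrogen and the pyridine ring on C3, takes no part in the bond changes as drawn.

Both barriers are electronic energies in the gas phase, counted from the reactant at its lowest located minimum, on geometries from B3LYP-D3(BJ)/def2-SVP. This step's barrier is 29.7 kcal/mol at B3LYP-D3(BJ)/def2-SVP and 28.1 kcal/mol at B3LYP-D3(BJ)/def2-TZVP: it moves by -1.6 kcal/mol. The class's own record, 83 steps computed alike: a median move of -1.6 kcal/mol, eight of ten from -2.1 kcal/mol to -1.2 kcal/mol: this step lies inside that span. For a next step of this class computed alike: add the class's median to the barrier at B3LYP-D3(BJ)/def2-SVP and allow for 0.5 kcal/mol: in eight of ten or more of these steps the sum lay that near the barrier at B3LYP-D3(BJ)/def2-TZVP. For this step too the sum came within the allowance: 28.1 kcal/mol, 0.0 kcal/mol from its barrier at B3LYP-D3(BJ)/def2-TZVP; with nothing added the two barriers lie 1.6 kcal/mol apart; this step is itself among the 83 steps counted.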